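`CO[B:1](OC)[CH2:6][CH:8]=[CH2:7].CC[CH:2]=[O:3]`

C7-C2 and B1-O3 have to form and C6-B1 has to break in the reaction `CO[B:1](OC)[CH2:6][CH:8]=[CH2:7].CC[CH:2]=[O:3]>>CC[C@H:2]([CH2:7][CH:8]=[CH2:6])[O:3][B:1](OC)OC`. The step drawn here, read from left to right, is an allylboration of an aldehyde.

What are the two molecules that meet? The boron compound `[CH2:7]=[CH:8][CH2:6][B:1](OC)OC` has a neutral, three-coordinate boron atom, B1, which bears two methoxy groups and an allyl chain. The chain is attached to boron through its methylene carbon C6. C6 is joined by a single bond to the CH carbon C8, and C8 is doubly bonded to the terminal methylene carbon C7. The partner `CC[CH:2]=[O:3]` is propanal. Its carbonyl carbon C2 bears a hydrogen and an ethyl group and is doubly bonded to O3.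

Which atoms of the two molecules are joined? The terminal carbon C7, at the far end of the chain from boron, is the one that bonds to the carbonyl carbon C2. The carbonyl oxygen O3 bonds to boron, and boron parts from C6.

What happens to the bonds in between? C8-C6 rises to a double bond. C7-C8 drops to a single bond. O3-C2 drops to a single bond.

What shape do the reacting atoms take at the saddle point? There B1, O3, C2, C7, C8 and C6 form a ring of six atoms, and the ring is a boat.

What is new in the product `[CH2:6]=[CH:8][CH2:7][C@@H:2](CC)[O:3][B:1](OC)OC`? C2 is now a stereocentre bearing hydrogen, the ethyl group, O3 and C7. The carbon chain ends in the methylene C6, and B1 bears three oxygen atoms: O3 and the two of the methoxy groups.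

On geometries from B3LYP-D3(BJ)/def2-SVP throughout: electronic energies in the gas phase, with barriers from the separated molecules. 7.0 kcal/mol at B3LYP-D3(BJ)/def2-SVP, 12.6 kcal/mol at B3LYP-D3(BJ)/def2-TZVP: this step's barrier moves by +5.6 kcal/mol between the two. In its class, 70 steps computed alike, the same change comes to +6.8 kcal/mol in the median and to between +5.6 kcal/mol and +8.1 kcal/mol in eight of ten: this step lies at the lower edge of that span. What to allow for on a next step of this class computed alike: 1.3 kcal/mol around the barrier at B3LYP-D3(BJ)/def2-SVP with the class's median added, as in eight of ten or more of these steps. For this step too the sum came within the allowance: 13.8 kcal/mol, 1.2 kcal/mol from its barrier at B3LYP-D3(BJ)/def2-TZVP; with nothing added the two barriers lie 5.6 kcal/mol apart; this step is one of the 70 steps counted.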